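Which bonds must change before anything can be said about a barrier? In `[H]/N=[CH:3]/[C:1](=C)[C:4](C)=O` the hydrogen H3 stands on the imine carbon C3, and the acetyl carbon C4 is bound to C1, the carbon between them. C3-H3 breaks and C4-C1 breaks. C4-H3 forms. What leaves is the aldehyde `C[CH:4]=O`, and what remains is the cumulated chain `C=[C:1]=[C:3]=N`, in which C1-C3, drawn single in the reactant, rises to a double bond.

How are these atoms arranged where the energy is at its top? At the saddle point the reacting atoms C1, C3, H3 and C4 form a ring of four atoms. The saddle point and the minima on both sides of it were optimised at B3LYP-D3(BJ)/def2-SVP; every other level is a single point on those structures.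

A number for the height means nothing until its convention is fixed. For what comes next, barriers are counted from the minimum at the reactant end of the path; unless something else is named they are given in electronic energy, in the gas phase, at B3LYP-D3(BJ)/def2-SVP.

What has to be known now? How much does the barrier of this one step depend on the level that is asked? And which way does each change of level go?

Take the levels one after another, each set against the level of the geometry. For one of them, in electronic energy in the gas phase, the change from B3LYP-D3(BJ)/def2-SVP to M06-2X/def2-TZVP//B3LYP-D3(BJ)/def2-SVP raises the barrier, counted from the minimum at the reactant end of the path, by 5.3 kcal/mol. For the other, in electronic energy in the gas phase, the change from B3LYP-D3(BJ)/def2-SVP to ωB97M-V/def2-TZVP//B3LYP-D3(BJ)/def2-SVP raises the barrier, counted from the minimum at the reactant end of the path, by 6.1 kcal/mol.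

With the shifts in hand, how high does the saddle point stand in each case? In the same order of levels, the barrier in electronic energy above the minimum at the reactant end of the path in the gas phase, always with the saddle point and the minima on both sides as optimised at B3LYP-D3(BJ)/def2-SVP, comes to 81.8 kcal/mol at B3LYP-D3(BJ)/def2-SVP, 87.1 kcal/mol at M06-2X/def2-TZVP and 87.9 kcal/mol at ωB97M-V/def2-TZVP.

One question is still open: where do the two fragments end up relative to the reactant? At the geometry's own level the calculation finds a reaction energy in electronic energy between the minima at the two ends of the path at B3LYP-D3(BJ)/def2-SVP in the gas phase that comes to 43.6 kcal/mol. The next level in the series yields a reaction energy in electronic energy between the minima at the two ends of the path at M06-2X/def2-TZVP//B3LYP-D3(BJ)/def2-SVP in the gas phase that comes to 43.6 kcal/mol. The remaining level has a reaction energy in electronic energy between the minima at the two ends of the path at ωB97M-V/def2-TZVP//B3LYP-D3(BJ)/def2-SVP in the gas phase that comes to 46.0 kcal/mol.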